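`[CH:4]#[N+:1][NH-:7].C/[CH:8]=[CH:6]/CO`

Groups at the reacting atoms, as drawn: a methyl group on C8, a hydroxymethyl group on C6, and one hydrogen each on C4 and N7, in `[CH:4]#[N+:1][NH-:7].C/[CH:8]=[CH:6]/CO>>C[C@H:8]1[CH:4]=[N:1][NH:7][C@@H:6]1CO`. As drawn, from left to right, this step is a 1,3-dipolar cycloaddition of a nitrile imine to an alkene.

The left-hand molecule is a chain of three heavy atoms: C4, N1 and N7. C4 is a terminal carbon joined to N1 by a triple bond. N1 carries a formal positive charge and is joined by a single bond to N7, which carries a formal negative charge. The two ends of this chain, C4 and N7, are the atoms that take up new bonds.

The right-hand molecule is a chain of four carbons with a hydroxyl group at one end. C8 and C6 are joined by a double bond, and each carries one hydrogen. The methyl and hydroxymethyl groups stand trans across that double bond. The hydroxyl group sits one carbon away from C6, and it takes no part in the change as drawn. Neither does the methyl group.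

Two bonds form. C4-C8 joins the carbon end of the chain to the alkene carbon bearing the methyl group. N7-C6 joins the nitrogen end to the alkene carbon bearing the hydroxymethyl group. C4-N1 drops to a double bond, and C8-C6 drops to a single bond. At the saddle point, C4, N1, N7, C6 and C8 form a ring of five atoms.

The product has a new five-membered ring, closed through C8, C4, N1, N7 and C6. Both formal charges are gone, C4 keeps its hydrogen and is double-bonded to N1, N7 keeps its hydrogen, and C8 and C6 are now stereocentres.

Counted from the separated molecules; in this class two molecules meet at the saddle point; all at B3LYP-D3(BJ)/def2-SVP in the gas phase, the geometries and harmonic frequencies too. Added here is the change in zero-point energy, the energy that a molecule's vibrations keep even at absolute zero. A correction of +1.5 kcal/mol leads from 4.9 kcal/mol in electronic energy to 6.4 kcal/mol with zero-point energy. 176 reactions of the class are counted: their median correction is +1.4 kcal/mol, and four of five run from +0.8 kcal/mol to +1.6 kcal/mol. Among these reactions a correction of +1.4 kcal/mol brought the electronic barrier to the one with zero-point energy, within a margin of 0.6 kcal/mol, in at least four cases in five. This reaction's own sum, 6.3 kcal/mol, misses the computed 6.4 kcal/mol by 0.1 kcal/mol: inside the margin.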